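Notes to self on the breakup of `O=C1C/C(=C\OC(F)(F)F)O1`, labelled `O=[C:6]1[CH2:3]/[C:9](=C\OC(F)(F)F)[O:5]1`. Start with what is drawn. The reactant holds a four-membered ring made of C6, C3, C9 and O5. C6 is the carbonyl carbon: it carries an oxygen outside the ring and is bonded to O5 and to the methylene carbon C3. C9 sits between C3 and O5 and carries a double bond to a carbon outside the ring, and that outer carbon bears the trifluoromethoxy group. The products are `O=C=O` and `C=C=COC(F)(F)F`.

Reading the whole step, `O=[C:6]1[CH2:3]/[C:9](=C\OC(F)(F)F)[O:5]1>>O=[C:6]=[O:5].FC(F)(F)OC=[C:9]=[CH2:3]`, two ring bonds are given up. C3-C6 breaks, which frees the carbonyl carbon from the methylene. O5-C9 breaks, which frees the ring oxygen from the carbon with the outer double bond. What stays of the ring are the two other edges. C3-C9 rises to a double bond, so C9 ends up with two double bonds in a row, one to C3 and one to the carbon with the trifluoromethoxy group. C6-O5 rises to a double bond, and C6 leaves with two oxygens.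

Bookkeeping for the energies: the saddle point and the minima on both sides were optimised at B3LYP-D3(BJ)/def2-SVP, and every other level here is a single point on those geometries. Convention for everything below: the level is B3LYP-D3(BJ)/def2-SVP in the gas phase and the energies are given in electronic energy, unless something else is named; a barrier is counted from the reactant at its lowest located minimum.

Questions I want answered. How high is the barrier for giving up two ring bonds in the same step? What does each of the other four levels do to that number? And where do the products lie in energy against the reactant?

Shifts to begin with, one level after another. Keeping the basis set, in electronic energy in the gas phase, the change from B3LYP-D3(BJ)/def2-SVP to PBE0-D3(BJ)/def2-SVP//B3LYP-D3(BJ)/def2-SVP raises the barrier, counted from the reactant at its lowest located minimum, by 5.5 kcal/mol. Next functional, same basis set: in electronic energy in the gas phase, the change from B3LYP-D3(BJ)/def2-SVP to ωB97X-D/def2-SVP//B3LYP-D3(BJ)/def2-SVP raises the barrier, counted from the reactant at its lowest located minimum, by 7.6 kcal/mol. With that functional in the other basis set, in electronic energy in the gas phase, the change from B3LYP-D3(BJ)/def2-SVP to ωB97X-D/def2-TZVP//B3LYP-D3(BJ)/def2-SVP raises the barrier, counted from the reactant at its lowest located minimum, by 4.3 kcal/mol. For the remaining level, in electronic energy in the gas phase, the change from B3LYP-D3(BJ)/def2-SVP to ωB97M-V/def2-TZVP//B3LYP-D3(BJ)/def2-SVP raises the barrier, counted from the reactant at its lowest located minimum, by 3.7 kcal/mol.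

Now the barriers themselves: on the geometries optimised at B3LYP-D3(BJ)/def2-SVP, the saddle point's and those of the minima on both sides, the barrier in electronic energy above the reactant at its lowest located minimum in the gas phase comes to 52.3 kcal/mol at B3LYP-D3(BJ)/def2-SVP, 57.8 kcal/mol at PBE0-D3(BJ)/def2-SVP, 56.0 kcal/mol at ωB97M-V/def2-TZVP, 59.8 kcal/mol at ωB97X-D/def2-SVP and 56.6 kcal/mol at ωB97X-D/def2-TZVP.

Reaction energies, kept apart from the barriers. The geometry's own level has a reaction energy of 0.6 kcal/mol in electronic energy between the separate, relaxed molecules of the two sides at B3LYP-D3(BJ)/def2-SVP in the gas phase. The first single point comes out with a reaction energy of 8.0 kcal/mol in electronic energy between the separate, relaxed molecules of the two sides at PBE0-D3(BJ)/def2-SVP//B3LYP-D3(BJ)/def2-SVP in the gas phase. Then comes a reaction energy of 4.8 kcal/mol in electronic energy between the separate, relaxed molecules of the two sides at ωB97X-D/def2-SVP//B3LYP-D3(BJ)/def2-SVP in the gas phase. The same functional in the other basis set yields a reaction energy of -0.2 kcal/mol in electronic energy between the separate, relaxed molecules of the two sides at ωB97X-D/def2-TZVP//B3LYP-D3(BJ)/def2-SVP in the gas phase. The list closes with a reaction energy of 0.9 kcal/mol in electronic energy between the separate, relaxed molecules of the two sides at ωB97M-V/def2-TZVP//B3LYP-D3(BJ)/def2-SVP in the gas phase.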